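The question asks how the two orientations open to the same starting structures, the azide `CS(=O)(=O)[N:1]=[N+:6]=[N-:4]` and the alkene `COC(=O)O[CH:5]=[CH2:9]`, differ in their barriers and in the charges at their transition states. Each orientation joins these two molecules into a five-membered ring holding all three nitrogens and both alkene carbons. What differs is which carbon meets which end of the azide. N1 carries the methanesulfonyl group, N6 is the central nitrogen and N4 is the terminal nitrogen; C5 carries the carbonate oxygen and C9 is the methylene end.

The substituted carbon at terminal nitrogen path is drawn `CS(=O)(=O)[N:1]=[N+:6]=[N-:4].COC(=O)O[CH:5]=[CH2:9]>>COC(=O)O[C@@H:5]1[N:4]=[N:6][N:1](S(C)(=O)=O)[CH2:9]1`. Here N1-C9 forms and N4-C5 forms, and the carbon with the carbonate oxygen ends up bonded to N4. The substituted carbon at substituted nitrogen path is drawn `CS(=O)(=O)[N:1]=[N+:6]=[N-:4].COC(=O)O[CH:5]=[CH2:9]>>COC(=O)O[C@H:5]1[N:1](S(C)(=O)=O)[N:6]=[N:4][CH2:9]1`. Here N1-C5 forms and N4-C9 forms, and the carbon with the carbonate oxygen ends up bonded to N1, the nitrogen that carries the sulfonyl group. On each path N1-N6 drops to a single bond and C9-C5 drops to a single bond in the same step.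

Three things stand open. How far have the two new bonds come at each transition state? How high is each barrier? And what differs in the charges at the two transition states?

At each transition state the reacting atoms form a ring of five atoms: N1, N6, N4 and the two alkene carbons. Charges are IAO charges and bond orders are Wiberg bond orders in the IAO basis, at B3LYP-D3(BJ)/def2-SVP. For the new bonds of the first orientation, N1-C9 has made 34% of its change in bond order at the transition state of the substituted carbon at terminal nitrogen path, and N4-C5 has made 34% of its change in bond order. As for their balance, N1-C9 and N4-C5 are about equally far along at the transition state of the substituted carbon at terminal nitrogen path. In the other orientation, N1-C5 has made 29% of its change in bond order at the transition state of the substituted carbon at substituted nitrogen path, and N4-C9 has made 46% of its change in bond order. Of these two bonds, at the transition state of the substituted carbon at substituted nitrogen path, N1-C5 is less advanced than N4-C9. On the position along the reaction coordinate, the transition state is early in both paths.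

Now the energies. What follows is electronic energy at ωB97M-V/def2-TZVP on geometries from B3LYP-D3(BJ)/def2-SVP in the gas phase, with each barrier counted from the separated molecules, wherever nothing else is named. Across the fork, from the substituted carbon at substituted nitrogen path to the substituted carbon at terminal nitrogen path the barrier in electronic energy above the separated molecules at ωB97M-V/def2-TZVP//B3LYP-D3(BJ)/def2-SVP in the gas phase goes up by 5.1 kcal/mol, from 16.7 kcal/mol to 21.8 kcal/mol. With that gap in place, the substituted carbon at substituted nitrogen path is favoured over the substituted carbon at terminal nitrogen path, of the paths computed. The two ring products differ as well: the reaction energy in electronic energy between the separate, relaxed molecules of the two sides at ωB97M-V/def2-TZVP//B3LYP-D3(BJ)/def2-SVP in the gas phase on the substituted carbon at terminal nitrogen path, -30.0 kcal/mol, is higher than that on the substituted carbon at substituted nitrogen path, -33.2 kcal/mol. Beside these barriers stands a second pair: the barrier in electronic energy above the separated molecules at B3LYP-D3(BJ)/def2-SVP in the gas phase on the substituted carbon at terminal nitrogen path, 13.9 kcal/mol, is higher than that on the substituted carbon at substituted nitrogen path, 7.3 kcal/mol.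

That leaves the third question, the charges at the saddle points. At the nitrogen that carries the sulfonyl group, the charge on N1 at the transition state of the substituted carbon at terminal nitrogen path, -0.43 e, is more positive than that at the transition state of the substituted carbon at substituted nitrogen path, -0.50 e. At the terminal nitrogen, the charge on N4 at the transition state of the substituted carbon at terminal nitrogen path, -0.15 e, is more negative than that at the transition state of the substituted carbon at substituted nitrogen path, -0.12 e. On the alkene side of the first orientation, the calculation shows C5 with a charge of 0.03 e at the transition state of the substituted carbon at terminal nitrogen path beside C9 with a charge of -0.25 e. In the other orientation the same two carbons show C5 with a charge of 0.11 e at the transition state of the substituted carbon at substituted nitrogen path beside C9 with a charge of -0.30 e. Does the charge on N1 at the transition state go along with the barrier here?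

In this pair the lower barrier in electronic energy above the separated molecules at ωB97M-V/def2-TZVP//B3LYP-D3(BJ)/def2-SVP in the gas phase goes with the more negative charge on N1 at the transition state.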